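As drawn, `CCC[C:5]([N-:6][N+:1]#[C:9]C)=[O:2]>>CCC[c:5]1[n:6][n:1][c:9](C)[o:2]1` has a methyl group on C9 and a propyl chain on C5, and the other reacting atoms, N1, N6 and O2, carry no substituent.

The step drawn here, read from left to right, is a ring closure of an N-acyl nitrile imine to a 1,3,4-oxadiazole.

The reactant is one open chain of atoms, running O2, C5, N6, N1, C9 in that order. C5 is the carbonyl carbon: it holds O2 by a double bond, and the propyl chain and N6 by single bonds. N6 bears the formal negative charge and has no hydrogen on it. N1 bears the formal positive charge, with a single bond to N6 and a triple bond to C9. C9 has two neighbours, N1 and the methyl carbon. The two formal charges sit on adjacent nitrogens, and the molecule is neutral overall. None of the five chain atoms carries a hydrogen, so no proton has to move anywhere in this step.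

O2 and C9 are the two ends of the chain. C9-O2 is the one new bond, and it closes the ring. C5-O2 drops to a single bond. N6-C5 rises to a double bond. C9-N1, triple in the reactant, becomes a double bond when the product is written with localised bonds.

The product is a neutral five-membered ring, with O2 between the two ring carbons and the two nitrogens side by side. Neither formal charge remains, and C5 and C9 keep the propyl chain and the methyl group as ring substituents.

Gas phase, electronic energies, barriers from the reactant at its lowest located minimum; the geometries come from B3LYP-D3(BJ)/def2-SVP. This step's barrier is 7.6 kcal/mol at B3LYP/def2-SVP and 7.2 kcal/mol at B3LYP-D3(BJ)/def2-SVP: it moves by -0.4 kcal/mol. Its class, 97 steps computed alike, has a median of -1.1 kcal/mol for that change, with eight of ten from -1.2 kcal/mol to -0.8 kcal/mol: this step lies over the upper end of that span. For a next step of this class computed alike: add the class's median to the barrier at B3LYP/def2-SVP and allow for 0.3 kcal/mol: in eight of ten or more of these steps the sum lay that near the barrier at B3LYP-D3(BJ)/def2-SVP. On this step itself 7.6 kcal/mol with the median added gives 6.5 kcal/mol, 0.7 kcal/mol from the 7.2 kcal/mol at B3LYP-D3(BJ)/def2-SVP: outside that allowance; with nothing added the two barriers lie 0.4 kcal/mol apart; this step is itself among the 97 steps counted.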